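`C/C=[C:2](/N)[CH2:8][C:5](N)=[O:6]`

Two bonds carry this rearrangement: C2-O6 has to form and C2-C8 has to break. The starting material is `C/C=[C:2](/N)[CH2:8][C:5](N)=[O:6]`, and what comes out is `C/C=[C:2](/N)[O:6][C:5](N)=[CH2:8]`. Read as drawn, C2 is an alkene carbon that bears an amino group and is joined to the methylene carbon C8. C8 in turn is attached to C5, the carbon of a primary amide whose oxygen is O6. In the product C2 has let go of C8 and holds O6. The alkenyl group has moved from the carbon end of the three-atom unit C8, C5, O6 to its oxygen end.

The other two bonds follow from the drawings. C5-O6 drops to a single bond, and C5-C8 rises to a double bond, which leaves C8 as a terminal methylene group. The four reacting atoms C2, C8, C5 and O6 form a ring of four atoms at the transition state.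

That leaves the things a drawing cannot tell. How high is the climb? Where on the path does the top lie? And does C2 let go of carbon while it takes hold of oxygen, or is one of these two events further along than the other?

Two conventions are needed for what follows. For the energies, unless something else is named, an energy here is an electronic energy at B3LYP-D3(BJ)/def2-SVP in the gas phase, and a barrier is counted from the minimum at the reactant end of the path. For the bonding, the bond orders are of Wiberg's kind, in the IAO basis and the charges are IAO charges.

Now walk the path from the reactant end, watching C2 and its two partners. The thing to look at is the pair of distances from C2, one to C8 and one to O6, and how much bonding each one carries. In the calculation, at 25% of the stretch of the path in which the bonds change the electronic energy at B3LYP-D3(BJ)/def2-SVP in the gas phase is 67.8 kcal/mol above the minimum at the reactant end of the path, with C2-O6 at 2.13 Å (bond order 0.10), C2-C8 at 1.98 Å (0.75).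

Next comes the top of the hill. As for its place on the path, the transition state lies at 50% of the stretch of the path in which the bonds change. The height of that point is an 82.8 kcal/mol barrier in electronic energy above the minimum at the reactant end of the path at B3LYP-D3(BJ)/def2-SVP in the gas phase. A single-point energy on the same geometries gives an 85.0 kcal/mol barrier in electronic energy above the minimum at the reactant end of the path at ωB97M-V/def2-TZVP//B3LYP-D3(BJ)/def2-SVP in the gas phase.

Beyond the top the same two distances are worth reading again. The question here is what is left of the old link from C2 to carbon, and what the new link from C2 to oxygen amounts to. On the product side, at 75% of the stretch of the path in which the bonds change the electronic energy at B3LYP-D3(BJ)/def2-SVP in the gas phase is 69.0 kcal/mol above the minimum at the reactant end of the path, with C2-O6 at 1.74 Å (bond order 0.65), C2-C8 at 2.37 Å (0.08).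

The question of sequence is still open. Each of the two bonds has a point at which its own change is midway, and these points can be set side by side. The computed bond orders show that C2-C8 is half changed at 42% of the stretch of the path in which the bonds change, while C2-O6 is half changed at 59% of that stretch. For the pair as a whole, along the path C2-O6 lags behind C2-C8.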